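Question: what happens when `CC[C:6](C)=[N+:2]=[N-:9]` meets `[CH:8]#[C:1]Cl`, how high is the barrier, and what does the transition state look like?

On seeing the structures, the forecaster thought of a cycloaddition in which the diazo compound would act as the dipole and the chloroalkyne as its counterpart. The forecaster reasoned that both new bonds should close within one kinetic step. It reasoned that the two alkyl groups on C6 should push up the dipole's highest occupied orbital and should make C6 the nucleophilic end. The chlorine on C1 was expected to pull down and polarise the empty orbital of the alkyne, so the carbon-carbon contact should be the shorter of the two at the saddle point. The forecaster thought the cost of bending the two molecules would stay small, and from this it expected an easy climb for an alkyl-substituted dipole with such an alkyne. The forecaster argued that trading pi bonds for sigma bonds should release much energy. From that release and from the easy climb it inferred that the saddle point should come early, with both new contacts still long.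

Now the structures themselves. The labelled reaction is `CC[C:6](C)=[N+:2]=[N-:9].Cl[C:1]#[CH:8]>>CC[C@:6]1(C)[N:2]=[N:9][CH:8]=[C:1]1Cl`. To fix the names, partner A is `CC[C:6](C)=[N+:2]=[N-:9]`, which bears N2, C6 and N9, and partner B is `[CH:8]#[C:1]Cl`, which bears C1 and C8. As drawn, C6 carries an ethyl and a methyl group and is joined to N2, which is joined to the terminal N9. C1 carries the chlorine and C8 a hydrogen. C6-C1 forms and N9-C8 forms, so a ring closes. The product `CC[C@:6]1(C)[N:2]=[N:9][CH:8]=[C:1]1Cl` is a ring of five atoms as drawn, and C6 becomes a stereocentre in it. The drawn double bond C6-N2 drops to a single bond, and the triple bond C1-C8 drops to a double bond.

The geometry comes next. In the optimised saddle point the reacting atoms form a ring of five atoms, and the carbon-carbon contact appears as a C6-C1 distance of 2.30 Å at the transition state. On this length, the forecast of 2.30 Å for C6-C1 is exactly the calculated value and counts as a hit. The nitrogen end of the same structure has an N9-C8 distance of 2.40 Å. The forecast of 2.55 Å for N9-C8 is 0.15 Å longer than the calculated value and counts as a hit. For scale, the finished ring has a C6-C1 distance of 1.50 Å at the product end of the path and an N9-C8 distance of 1.42 Å.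

How far has the bonding come at that point? A convention is needed for this: by bond order is meant the Wiberg bond order in the IAO basis, by charge the IAO charge, at B3LYP-D3(BJ)/def2-SVP. The calculation finds C6-C1 with a bond order of 0.26 at the transition state and N9-C8 with a bond order of 0.22. Within partner A there is C6-N2 with a bond order of 1.30 and N2-N9 with a bond order of 2.29, and within partner B C1-C8 with a bond order of 2.57. Expressed as progress, the two forming bonds have made 23% of their change in bond order on average, and along the path the bonds change in one stage. As to where the saddle point lies on the path, the blind forecast that the transition state would be early holds: this is an early transition state.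

Electrons also move between the two molecules: partner A has given up 0.17 e of charge at the transition state. The frontier orbitals offer a gap of 6.3 eV from the HOMO of partner A to the LUMO of partner B at B3LYP-D3(BJ)/def2-SVP and, in the other direction, a gap of 6.5 eV from the HOMO of partner B to the LUMO of partner A at B3LYP-D3(BJ)/def2-SVP.

What remains is the energy, and here the convention must be stated: energies are given in electronic energy at ωB97M-V/def2-TZVP//B3LYP-D3(BJ)/def2-SVP in the gas phase, unless something else is named, and a barrier is counted from the separated molecules. Reaching the saddle-point shape takes 12.1 kcal/mol of electronic energy to distort partner A into its transition-state shape at B3LYP-D3(BJ)/def2-SVP in the gas phase. For the alkyne it takes 10.9 kcal/mol of electronic energy to distort partner B into its transition-state shape at B3LYP-D3(BJ)/def2-SVP in the gas phase. Against these costs stands an electronic interaction energy of -17.2 kcal/mol between the two distorted partners at the transition state at B3LYP-D3(BJ)/def2-SVP in the gas phase. The ring closure as a whole comes with a -67.1 kcal/mol reaction energy in electronic energy between the separate, relaxed molecules of the two sides at ωB97M-V/def2-TZVP//B3LYP-D3(BJ)/def2-SVP in the gas phase. The height of the saddle point is computed as a barrier in electronic energy above the separated molecules at ωB97M-V/def2-TZVP//B3LYP-D3(BJ)/def2-SVP in the gas phase that comes to 9.4 kcal/mol. Set against that number, the blind forecast of 12.0 kcal/mol for the barrier in electronic energy above the separated molecules at ωB97M-V/def2-TZVP//B3LYP-D3(BJ)/def2-SVP in the gas phase lies 2.6 kcal/mol over the calculated value.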